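`C[N+:5](=[CH2:6])[CH2-:3].COC(=O)O[CH:2]=[CH2:7]>>COC(=O)O[C@@H:2]1[CH2:3][N:5](C)[CH2:6][CH2:7]1`

`C[N+:5](=[CH2:6])[CH2-:3].CC(=O)N[CH:2]=[CH2:7]>>CC(=O)N[C@H:2]1[CH2:3][N:5](C)[CH2:6][CH2:7]1`

The pair shown is made of two reactions of a single class: from left to right as drawn, a 1,3-dipolar cycloaddition of an azomethine ylide to an alkene each time.

The methoxycarbonyloxy member and the acetamido member have the same azomethine ylide on the left-hand side: N5 carries a methyl group and a positive charge, has a double bond to C6 and a single bond to C3, and C3 carries the negative charge. Its partner on that side is an alkene with a double bond between C2 and C7, and C7 is a bare methylene end. The right-hand side of each reaction is one neutral molecule, with a saturated ring of five atoms: C2, C3, N5, C6 and C7. That side has two bonds that the left-hand side lacks: C6-C7 forms, and C3-C2 forms. C6-N5 drops to a single bond, and C7-C2 drops to a single bond. The formal charges on N5 and C3 are gone. The one group changed is the group on C2, an atom whose bonds change, and it stands there on both sides of each reaction. In the methoxycarbonyloxy member it is the methoxycarbonyloxy group, joined to C2 through oxygen. In the acetamido member it is the acetamido group, joined to C2 through nitrogen. Each group has its carbonyl carbon on that linking atom, one atom away from C2.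

A reaction energy is, for both members, the difference between the separate, relaxed molecules of the two sides, left-hand side subtracted from right-hand side; the reaction energies compared come from the single level B3LYP-D3(BJ)/def2-SVP, for the gas phase; reaction energies are ranked with their signs, the more negative being the lower, and not ranked at 1.0 kcal/mol or less apart; structures are not part of the comparison: reactants and products are those of B3LYP-D3(BJ)/def2-SVP, and so are the harmonic frequencies; in the free energies the temperature is 298.15 K and each molecule is an ideal gas at 1 atm; both reactions join two molecules into one; the entropy lost with the free motion of two molecules enters only the free energy, with a plus sign.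

For the reaction energy in electronic energy the calculation returns -70.7 kcal/mol for the methoxycarbonyloxy member and -67.0 kcal/mol for the acetamido member; the difference comes to 3.7 kcal/mol, and the lower value belongs to the methoxycarbonyloxy member.

The methoxycarbonyloxy member has a reaction energy of -51.4 kcal/mol in free energy, the acetamido member one of -47.7 kcal/mol; the two differ by 3.7 kcal/mol, with the methoxycarbonyloxy member the lower.

Subtracting the methoxycarbonyloxy member's reaction energy from the acetamido member's gives the energy of a formal exchange: the acetamido member's reaction forwards, the methoxycarbonyloxy member's backwards.

The methoxycarbonyloxy member's reaction energy shifts by +19.3 kcal/mol between electronic energy and free energy; the acetamido member's shifts by +19.3 kcal/mol: the difference stays at +3.7 kcal/mol, the same to the tenth.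

For 381 pairs from 354 reactions of the class, by size, reaction energies shift by 18.6 kcal/mol in the median and differences change by 0.5 kcal/mol; eight in ten differences change by no more than 1.0 kcal/mol; ranking is possible in electronic energy for 298 pairs: in free energy the ranking comes out the same in 278, opposite in none, too close to call in 20; this pair was itself counted.

On a further pair from this class, take the difference as it stands in electronic energy and use that value in free energy: eight pairs out of ten stay within 1.0 kcal/mol; in 278 of the 298 ranked pairs the lower member stays the same; one reaction energy alone shifts by 18.6 kcal/mol in the median, at least double the 0.5 kcal/mol of a difference; the accuracy of the harmonic treatment is not what these counts test.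

In this pair the difference is the same to the tenth at both settings, within the rule's 1.0 kcal/mol; in electronic energy as in free energy, the lower reaction energy belongs to the methoxycarbonyloxy member.

How often such an estimate holds was counted on some computed cases of the class; for further cases it may hold less often.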